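Take the drawing as it stands: `C/[N:8]=[N+:4](\C)[N-:1]c1cccc(F)c1.C[C:3]#[CH:2]>>C[N:8]1[N:4](C)[N:1](c2cccc(F)c2)[CH:2]=[C:3]1C`. One partner, `C/[N:8]=[N+:4](\C)[N-:1]c1cccc(F)c1`, is a chain of three nitrogens. N8 at one end carries a methyl group. The middle nitrogen, N4, carries a second methyl group and the formal plus charge. N1 at the other end carries the formal minus charge and a phenyl ring, with a fluorine on that ring meta to the nitrogen. N8 is double-bonded to N4, and N4 is single-bonded to N1. The other partner, `[CH:2]#[C:3]C`, is propyne: C2 is the alkyne end with its one hydrogen, and C3 is the inner alkyne carbon with a methyl group on it. So both ends of the nitrogen chain bear a group, and only one of the two alkyne carbons does.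

The product, `C[C:3]1=[CH:2][N:1](c2cccc(F)c2)[N:4](C)[N:8]1C`, shows how the partners join. N8 is bonded to C3 and N1 to C2 there, so a five-membered ring closes from three nitrogens and two carbons. Each nitrogen keeps its group. The methyl groups on N8 and C3 now stand on neighbouring ring atoms, and N1 with its aryl ring has C2 with its hydrogen as a neighbour. The formal charges are gone from the drawing of the ring, and the one multiple bond left in it is the double bond between C2 and C3. At the transition state the reacting atoms N8, N4, N1, C2 and C3 form a ring of five. For anyone planning this ring closure, the question is how high the barrier is.

No structure was relaxed in a solvent: each number there rests on single points at the gas-phase geometries and is set against the gas phase; energies are electronic, at B3LYP-D3(BJ)/def2-SVP, the barrier counted from the complex of the two partners; 0.5 kcal/mol or less counts as about the same. The calculation gives this ring closure a barrier of 22.5 kcal/mol in the gas phase. The conductor-like model raises the barrier by 0.1 kcal/mol in acetonitrile and raises it by 0.1 kcal/mol in toluene: both count as about the same as in the gas phase. SMD lowers the barrier by 0.4 kcal/mol in acetonitrile and lowers it by 0.4 kcal/mol in toluene: both count as about the same as in the gas phase. The conductor-like model and SMD lie within 0.5 kcal/mol of each other in the barrier, for each solvent. The charges are IAO charges. The labelled atoms are the three chain nitrogens N8, N4 and N1 and the two alkyne carbons C2 and C3; at them N8-C3 and N1-C2 form, N8-N4 drops to a single bond and C3-C2 drops to a double bond. At the transition state the labelled atoms bear 0.28 e less charge, signs aside, than at the reactant end of the path. In every 100 steps computed alike whose labelled atoms bear over 0.10 e less charge, signs aside, at the transition state, acetonitrile in the conductor-like model lowers the barrier in 31, raises it in 34 and leaves it about the same in 35: this step belongs to the 35 with about the same barrier; in SMD acetonitrile leaves this step's barrier about the same.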